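`Cl[C:1]1=[CH:5][CH:9]=[CH:8]C1.FC(F)(F)[CH:2]=[O:4]`

As drawn, the diene `Cl[C:1]1=[CH:5][CH:9]=[CH:8]C1` is a five-membered carbocycle that carries chlorine on C1, one end of its diene unit; the other end, C8, bears only hydrogen and adjoins the ring methylene. The partner is an aldehyde that reacts through its carbon-oxygen double bond, C2-O4. In the trifluoromethyl member it is `[O:4]=[CH:2]C(F)(F)F`, in the methyl member `C[CH:2]=[O:4]`. The varied group stands directly on C2, an atom that takes up a new bond, and one atom away from O4. Two bonds form: C1-C2 joins the carbonyl carbon to the chlorine-bearing carbon, and C8-O4 closes the oxygen bridge. The labelled equation for the trifluoromethyl case is `Cl[C:1]1=[CH:5][CH:9]=[CH:8]C1.FC(F)(F)[CH:2]=[O:4]>>FC(F)(F)[C@@H:2]1[C@:1]2(Cl)C[C@@H:8]([CH:9]=[CH:5]2)[O:4]1`. In both members the reacting atoms form a ring of six atoms at the transition state, and both paths are exo.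

From the structures alone, the forecaster reasoned that a methyl group would donate weakly and leave the carbonyl a poor acceptor. It reasoned that the trifluoromethyl group would pull the vacant carbonyl orbital down by induction and would make the carbonyl carbon more electrophilic. The forecaster judged the diene to be the donating partner, so that an electron-poor aldehyde should react faster. The forecaster assumed that the sizes of the two groups would not overturn this electronic effect. It therefore expected the trifluoromethyl member to have the lower barrier, and it guessed a value for the gap between the two barriers.

On conventions, what follows is electronic energy at ωB97M-V/def2-TZVP on geometries from B3LYP-D3(BJ)/def2-SVP in the gas phase wherever nothing else is named, with each barrier counted from the separated molecules. As to which member comes first, the blind forecast that the trifluoromethyl member would have the lower barrier holds: the barrier in electronic energy above the separated molecules at ωB97M-V/def2-TZVP//B3LYP-D3(BJ)/def2-SVP in the gas phase for the trifluoromethyl member, 16.5 kcal/mol, is lower than that for the methyl member, 22.8 kcal/mol. For the size of the separation, the blind forecast of 5.0 kcal/mol for the gap by which the trifluoromethyl member would lie below the other, both barriers taken in electronic energy above the separated molecules at ωB97M-V/def2-TZVP//B3LYP-D3(BJ)/def2-SVP in the gas phase, came out 1.3 kcal/mol too small, which counts as a hit. Stated directly from the calculation, the barrier in electronic energy above the separated molecules at ωB97M-V/def2-TZVP//B3LYP-D3(BJ)/def2-SVP in the gas phase of the trifluoromethyl member lies 6.3 kcal/mol below that of the methyl member.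

The transition states can now be set side by side. The group stands on C2. The bond to ask about at once is C1-C2, and then the bond at the neighbouring oxygen. For what follows, by bond order is meant the Wiberg bond order in the IAO basis, at B3LYP-D3(BJ)/def2-SVP. According to the optimised structures, the two members are about the same in the C1-C2 distance, the share of its change in bond order that C1-C2 has made and the share of its change in bond order that C8-O4 has made, all at the transition state. In position along the path, the transition state is central in both members. The one distance that separates the pair is at oxygen: C8-O4 at the transition state of the methyl member, 2.00 Å, is shorter than that bond at the transition state of the trifluoromethyl member, 2.06 Å. At the end of the step, the reaction energy in electronic energy between the separate, relaxed molecules of the two sides at ωB97M-V/def2-TZVP//B3LYP-D3(BJ)/def2-SVP in the gas phase for the methyl member, -11.7 kcal/mol, is higher than that for the trifluoromethyl member, -18.3 kcal/mol.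

How does the C8-O4 distance at the transition state go with the barrier in this pair? In this pair the lower barrier in electronic energy above the separated molecules at ωB97M-V/def2-TZVP//B3LYP-D3(BJ)/def2-SVP in the gas phase goes with the longer C8-O4 distance at the transition state.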